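A: The forecaster had the two drawn structures, the bonds that change, the level and the medium. It had no number from the calculation. The open chain is `[CH2:9]=[CH:2]/[C:4](C)=[CH:3]/N` and the ring is `CC1=CC[C@@H]1N`.

B: What can anyone read from the drawings?

A: C3 carries the amino group and C4 carries the methyl group. C9 is the methylene end of the vinyl group on C4. C3-C9 forms, and that closes a ring of four atoms: C3, C4, C2 and C9. C4-C3 drops to a single bond. C4-C2 rises to a double bond. C2-C9 drops to a single bond.

B: How did the forecaster get from there to a barrier?

A: The forecaster reasoned that a small ring holding a double bond would lie above the open conjugated chain in energy. It thought that the amino group would stabilise the open chain through conjugation. The forecaster argued that the nitrogen lone pair could assist the developing bond, and it expected this to bring the barrier below that of an unsubstituted chain. The forecaster held that the methyl group would count for next to nothing.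

B: And the geometry at the saddle point?

A: The forecaster expected the C3-C9 gap to be longer than a normal single bond yet inside contact distance. It reasoned that a product above the reactant should give a late transition state.

B: Then the calculation. Where is C3-C9 at the top?

A: The calculation puts C3-C9 at 2.14 Å at the transition state, and it gives C3-C9 at 1.58 Å at the product end of the path.

B: How far along is that bond in its bond order?

A: A word on definitions: charges are IAO charges and bond orders are Wiberg bond orders in the IAO basis, at B3LYP-D3(BJ)/def2-SVP. The calculation gives a bond order of 0.54 for C3-C9 at the transition state, and C3-C9 stands at 53% of its change in bond order.

B: What of the three bonds already present in the chain?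

A: At the same point the calculation finds a bond order of 1.21 for C4-C3, a bond order of 1.60 for C4-C2 and a bond order of 1.32 for C2-C9. As for the course of the path, along the path the bonds change in one stage.

B: Now the energies. From where are they counted?

A: By convention, barriers are counted from the minimum at the reactant end of the path; unless something else is named they are given in electronic energy, in the gas phase, at M06-2X/def2-TZVP//B3LYP-D3(BJ)/def2-SVP. The calculation gives a barrier of 37.0 kcal/mol in electronic energy above the minimum at the reactant end of the path at M06-2X/def2-TZVP//B3LYP-D3(BJ)/def2-SVP in the gas phase. For the ring against the chain it gives a reaction energy of 10.4 kcal/mol in electronic energy between the minima at the two ends of the path at M06-2X/def2-TZVP//B3LYP-D3(BJ)/def2-SVP in the gas phase.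

B: Take the guesses one at a time. The height?

A: On the height, the blind forecast of 41.0 kcal/mol for the barrier in electronic energy above the minimum at the reactant end of the path at M06-2X/def2-TZVP//B3LYP-D3(BJ)/def2-SVP in the gas phase came out 4.0 kcal/mol too high.

B: The distance?

A: On the distance, the blind forecast of 2.16 Å for C3-C9 at the transition state came out 0.02 Å too long, which counts as a hit.

B: And the place of the saddle point on the path?

A: On that, the blind forecast that the transition state would be late does not hold: the saddle point is central.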